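Let us start with what the drawing shows. The diene `N#C[C:1]([CH:4]=[CH2:2])=[CH2:6]` carries a cyano group on C1, an inner carbon of its four-carbon chain; C2 and C6 are its two methylene ends, and C4 bears only hydrogen. The partner `CO/[CH:8]=[CH:9]/C#N` has a methoxy group on C8 and a cyano group on C9, one on each end of its double bond.

Now we join them. C2-C9 forms and C6-C8 forms, which closes a six-membered carbocycle in `CO[C@H:8]1[CH2:6][C:1](C#N)=[CH:4][CH2:2][C@@H:9]1C#N`. Inside the diene, C2-C4 drops to a single bond and C1-C6 drops to a single bond, while C4-C1 rises to a double bond. In the alkene, C9-C8 drops to a single bond. The methoxy carbon ends up beside C6, and the cyano-bearing C9 beside C2.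

At the saddle point the reacting atoms form a ring of six, and the arrangement located is the exo one. The saddle point and the minima on both sides are optimised at B3LYP-D3(BJ)/def2-SVP; every other level is a single point on those structures.

What do we want to know? How high is the barrier at the geometry's own level? What do the other two levels make of the same structures? And what does each say about the reaction energy?

Before any energy goes on the board, our convention: what follows is electronic energy at B3LYP-D3(BJ)/def2-SVP in the gas phase wherever nothing else is named, with each barrier counted from the separated molecules.

For the climb to the saddle point, keeping the structures of the saddle point and of the minima on both sides as B3LYP-D3(BJ)/def2-SVP gave them, the barrier in electronic energy above the separated molecules in the gas phase is 15.3 kcal/mol at B3LYP-D3(BJ)/def2-SVP, 25.0 kcal/mol at B3LYP/6-31G(d) and 14.8 kcal/mol at B3LYP-D3(BJ)/6-31G(d).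

Next the reaction energies. The geometry's own level yields a reaction energy in electronic energy between the separate, relaxed molecules of the two sides at B3LYP-D3(BJ)/def2-SVP in the gas phase that comes to -40.2 kcal/mol. Next to it we write a reaction energy in electronic energy between the separate, relaxed molecules of the two sides at B3LYP/6-31G(d)//B3LYP-D3(BJ)/def2-SVP in the gas phase that comes to -32.3 kcal/mol. The third entry is a reaction energy in electronic energy between the separate, relaxed molecules of the two sides at B3LYP-D3(BJ)/6-31G(d)//B3LYP-D3(BJ)/def2-SVP in the gas phase that comes to -40.3 kcal/mol.

Now the shifts of the barrier against the geometry's own level, in the same order. For this saddle point, going from B3LYP-D3(BJ)/def2-SVP to B3LYP/6-31G(d)//B3LYP-D3(BJ)/def2-SVP, in electronic energy in the gas phase, raises the barrier, counted from the separated molecules, by 9.7 kcal/mol. For the remaining level, going from B3LYP-D3(BJ)/def2-SVP to B3LYP-D3(BJ)/6-31G(d)//B3LYP-D3(BJ)/def2-SVP, in electronic energy in the gas phase, moves the barrier, counted from the separated molecules, by 0.5 kcal/mol, which counts as about the same.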